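At the reactant end of the path, before any bond has started to change, there is one open-chain molecule, `C=C(C)C(=[N+]=[N-])C(=O)OCC`. The step as drawn carries it into a ring: `CCOC(=O)[C:3]([C:8](C)=[CH2:1])=[N+:7]=[N-:2]>>CCOC(=O)[C:3]1=[C:8](C)[CH2:1][N:2]=[N:7]1`.

The step drawn here, read from left to right, is a 1,5-electrocyclisation of a vinyldiazo compound to a 3H-pyrazole.

What does the reactant hold at the atoms that matter? Its diazo unit is the run C3, N7, N2. As drawn, C3 is doubly bonded to N7, N7 is doubly bonded to N2, N7 bears the positive formal charge and N2 the negative one. C3 also carries the ethyl ester group, joined through the carbonyl carbon, and it is singly bonded to C8. C8 bears a methyl group and is doubly bonded to C1, a methylene end with two hydrogens.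

How are these atoms strung? C1, C8, C3, N7 and N2 make a chain of five atoms, with C1 at one end and N2 at the other. N2 carries no substituent at all.

Which bond is new? One bond forms, C1-N2, and it joins the two ends of that chain. No bond breaks as drawn. The drawn product `CCOC(=O)[C:3]1=[C:8](C)[CH2:1][N:2]=[N:7]1` therefore has a ring of five atoms: C3, C8, C1, N2 and N7.

What happens to the bonds along the chain? C1-C8 drops to a single bond. C8-C3 rises to a double bond. The link between C3 and N7, drawn double in the reactant, is drawn single in the product. N7 and N2 are drawn with a double bond at both ends of the step. The formal charges of the diazo unit are gone from the drawn product, which bears none.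

Where do the groups end up? The ethyl ester group stays on C3, which is now a ring carbon bound to N7 and doubly bonded to C8. The methyl group stays on C8, next to C1. C1 keeps its two hydrogens and is now a ring methylene between C8 and N2.

Counted from the minimum at the reactant end of the path, the energies are electronic, at B3LYP-D3(BJ)/def2-SVP in the gas phase; how far a bond has come is measured by the share made of its change in Wiberg bond order from end to end of the path. The barrier comes to 26.1 kcal/mol, the reaction energy to -4.2 kcal/mol. The saddle point in numbers: C1-N2 2.15 Å (bond order 0.46).

At the saddle point the forming bond has come 42% of its way; its class, 81 steps computed alike, has a median of 41%, with eight of ten from 38% to 43%: this step lies at the upper edge of that span, within a point of its end. Up to a reaction energy of -4.2 kcal/mol, their median, these steps make up the half with the lower reaction energies, with saddle points at a median of 39%; the other half at 42%: in this class the bonds have come less far at the saddle points of the steps with the lower reaction energies; this step is of the half with the lower reaction energies. Three classes computed alike, in the order of their median reaction energies, each with that median and with the median of how far the bonds have come at its saddle points: a 1,3-dipolar cycloaddition of a nitrile sulfide to an alkyne, 395 steps: -75.2 kcal/mol, 18%; a [3,3]-sigmatropic rearrangement of an allylic cyanate or thiocyanate to an isocyanate or isothiocyanate, 168 steps: -29.7 kcal/mol, 38%; this step's class, 81 steps: -4.2 kcal/mol, 41%. Eight of ten or more of the steps of this step's class keep within 3 points of its median; allow for as much on a next step of the class; less far the lower that next step's reaction energy. At the more reliable ωB97M-V/def2-TZVP the median reaction energy for this step's class would be about -11 kcal/mol in place of -4.2 kcal/mol. At ωB97M-V/def2-TZVP the median reaction energy for the 1,3-dipolar cycloaddition of a nitrile sulfide to an alkyne would be about -83 kcal/mol in place of -75.2 kcal/mol.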